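`[H]/[N:6]=[N:7]/C.O[C:5](O)=[O:1]`

The forecaster thought of a cycloaddition on first seeing the two structures. It pictured a nitrogen-nitrogen double bond adding across a carbonyl double bond to give a small ring.

The drawing shows what has to happen. One molecule has N6 and N7 joined by a double bond, with a hydrogen on N6 and a methyl group on N7. The other has C5 carrying two hydroxyl groups and a double bond to O1. In the drawn product, N6 is bonded to C5, N7 is bonded to O1, and these four atoms make a four-membered ring. Two bonds form, N6-C5 and N7-O1, while C5-O1 and N7-N6 each drop to a single bond. C5 keeps both of its hydroxyl groups, and the methyl group stays on N7.

The forecaster judged this a poor kind of step for a thermal reaction. It reasoned that two double bonds would match badly in their orbitals on a suprafacial approach, and it thought the small ring would add a cost of its own. It expected this step to cost more than the additions that close larger rings.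

Next came the two new bonds. The forecaster reasoned that C5 would be strongly short of electrons with three oxygens on it. It expected a nitrogen lone pair to go for that carbon. It thought the hydrogen-bearing N6 would be the more exposed and more nucleophilic nitrogen. So N6-C5 should be the bond that has got further along at the saddle point. The forecaster argued that N7 and O1 would both be electron-rich and would repel each other until the carbonyl had polarised. That should keep N7-O1 behind and leave it the longer of the two at the saddle point.

Then the position of the saddle point on the path. The forecaster reasoned that both molecules would have to give up much of their pi bonding before the new bonds were well formed. It concluded that the transition state should sit midway along the path.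

Now to the calculation. Partner A is `[O:1]=[C:5](O)O`, which bears O1 and C5, and partner B is `[H]/[N:6]=[N:7]/C`, which bears N6 and N7. Along the path the bonds change in one stage.

The optimised saddle point has N6-C5 measuring 1.59 Å at the transition state. The forecast of 1.85 Å for N6-C5 was 0.26 Å too long. For comparison, the finished ring has N6-C5 measuring 1.46 Å at the product end of the path.

Then the oxygen side of the ring, where the saddle point shows N7-O1 measuring 2.04 Å at the transition state. The forecast of 1.95 Å for N7-O1 was 0.09 Å too short, which counts as a hit. In the finished ring the same pair of atoms shows N7-O1 measuring 1.47 Å at the product end of the path.

Next, bond orders and charges. The charges are IAO charges and the bond orders are of Wiberg's kind, in the IAO basis, at B3LYP-D3(BJ)/def2-SVP. The saddle point carries an N6-C5 bond order of 0.73 at the transition state and an N7-O1 bond order of 0.36. The two double bonds of the starting molecules stand at a C5-O1 bond order of 1.13 and an N7-N6 bond order of 1.41. N6-C5 stands at 77% of its change in bond order, and N7-O1 stands at 39% of its change in bond order. On average the two forming bonds stand at 58% of their change in bond order, with a synchronicity of 0.67 at the transition state. The blind forecast that the transition state would be central holds: this is a central transition state.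

For the charge, partner B has given up 0.27 e of charge at the transition state and partner A has taken up 0.27 e of charge at the transition state. O1 starts with a charge of -0.49 e on O1 at the reactant end of the path and then has a charge of -0.62 e on O1 at the transition state. N7 starts with a charge of -0.07 e on N7 at the reactant end of the path and then has a charge of 0.03 e on N7 at the transition state. On the frontier orbitals, the gap from the HOMO of partner A to the LUMO of partner B at B3LYP-D3(BJ)/def2-SVP, 7.1 eV, and the gap from the HOMO of partner B to the LUMO of partner A at B3LYP-D3(BJ)/def2-SVP, 7.0 eV, are about the same.

Now what it all costs. Unless something else is named, an energy here is an electronic energy at ωB97M-V/def2-TZVP on geometries from B3LYP-D3(BJ)/def2-SVP in the gas phase, and a barrier is counted from the complex of the two partners. Closing the ring carries a 49.5 kcal/mol reaction energy in electronic energy between the minima at the two ends of the path at ωB97M-V/def2-TZVP//B3LYP-D3(BJ)/def2-SVP in the gas phase. For the climb itself, the parts come first: the 46.8 kcal/mol of electronic energy to distort partner A, the 6.7 kcal/mol of electronic energy to distort partner B and the electronic interaction energy of 13.9 kcal/mol between them add up to the barrier of 67.4 kcal/mol in electronic energy above the separated molecules at B3LYP-D3(BJ)/def2-SVP in the gas phase. The electronic distortion energy of partner B at B3LYP-D3(BJ)/def2-SVP in the gas phase, 6.7 kcal/mol, is smaller than that of partner A, 46.8 kcal/mol. The calculation's answer for the step is a barrier in electronic energy above the complex of the two partners at ωB97M-V/def2-TZVP//B3LYP-D3(BJ)/def2-SVP in the gas phase that comes to 79.3 kcal/mol. The blind forecast of 44.0 kcal/mol for the barrier in electronic energy above the complex of the two partners at ωB97M-V/def2-TZVP//B3LYP-D3(BJ)/def2-SVP in the gas phase was 35.3 kcal/mol too low.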